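`CC(=O)[C:5]#[N+:2][O-:8].C[C:4](CO)=[CH2:3]`

The ring of atoms in which the bonds change counts five at the saddle point, C5, N2, O8, C4 and C3, in this reaction: `CC(=O)[C:5]#[N+:2][O-:8].C[C:4](CO)=[CH2:3]>>CC(=O)[C:5]1=[N:2][O:8][C@@:4](C)(CO)[CH2:3]1`. Start with the left partner, `CC(=O)[C:5]#[N+:2][O-:8]`. Its chain of three atoms runs C5, N2, O8. C5 carries the acetyl group and is triple-bonded to N2, N2 bears a formal plus charge, and O8 bears a formal minus charge on its single bond to N2. So C5 and O8 are the two ends of the chain, with N2 in the middle. The right partner, `[CH2:3]=[C:4](C)CO`, brings a carbon-carbon double bond, C3-C4. C3 is an unsubstituted methylene end. C4 carries a methyl group and a hydroxymethyl group, so it has no hydrogen of its own.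

Which end meets which? The product as drawn answers that: `CC(=O)[C:5]1=[N:2][O:8][C@@:4](C)(CO)[CH2:3]1`. C5 is bonded to C3, and O8 is bonded to C4. So C5-C3 forms and O8-C4 forms, two new bonds in the same step. C3-C4 drops to a single bond. C5-N2 is drawn triple on the left and double on the right. N2-O8 is drawn single on both sides. The formal charges on N2 and O8 are gone in the product, which is neutral at every atom as drawn.

The product's ring has five atoms, with the acetyl group on C5 and C3 as the methylene link between C5 and C4. C4 is a stereocentre there, bearing O8, C3, the methyl group and the hydroxymethyl group. The hydroxyl group and the acetyl group stay as drawn through the step, and no hydrogen shifts.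

How high is the barrier to closing this ring?

No structure was relaxed in a solvent: each number there rests on single points at the gas-phase geometries and is set against the gas phase; energies are electronic, at B3LYP-D3(BJ)/def2-SVP, the barrier counted from the complex of the two partners; 0.5 kcal/mol or less counts as about the same. The calculation finds for this step a barrier of 9.6 kcal/mol in the gas phase. Acetonitrile raises the barrier by 0.5 kcal/mol in the conductor-like model and raises it by 0.6 kcal/mol in SMD: the first counts as about the same as in the gas phase. Toluene raises the barrier by 0.2 kcal/mol in the conductor-like model and raises it by 0.4 kcal/mol in SMD: both count as about the same as in the gas phase. Acetonitrile and toluene leave the barrier about where the other does, 0.3 kcal/mol apart, both in the conductor-like model. The left partner gives C5, N2 and O8 to the ring as drawn, and the right partner gives C3 and C4. By charge is meant the IAO charge. The labelled atoms are C5, N2 and O8 of the left partner and C3 and C4 of the right one, and the bonds that change at them are C5-C3, O8-C4, C5-N2, C3-C4 and N2-O8. The labelled atoms bear 0.12 e less charge, whatever its sign, at the transition state than at the reactant end of the path. Take 100 steps computed alike whose labelled atoms bear over 0.10 e less charge, signs aside, at the transition state: acetonitrile in the conductor-like model lowers the barrier in 31 of them, leaves it about the same in 38 and raises it in 31; this step is among the 38 with about the same barrier; in SMD acetonitrile raises this step's barrier.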